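Student: How far does the barrier of this cycloaddition move when only the level of theory is changed?

Let us begin with the structures. The diene is `C[C:8]([CH:5]=[CH2:4])=[CH2:9]`: C8 carries a methyl group and is joined to the methylene end C9, while C5 is joined to the other methylene end, C4. The second molecule is `CN(C)C(=O)[CH:6]=[CH2:2]`: its alkene carbon C6 bears the dimethylamide group, and C2 is a plain methylene end. In the product `CN(C)C(=O)[C@H:6]1[CH2:9][C:8](C)=[CH:5][CH2:4][CH2:2]1` two new bonds are drawn. C4-C2 forms and C9-C6 forms. Inside the diene, C5-C8 rises to a double bond, while C4-C5 drops to a single bond and C8-C9 drops to a single bond. In the alkene, C2-C6 drops to a single bond. At the saddle point the reacting atoms form a ring of six atoms; its shape is endo, with the diene s-cis.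

The saddle point and the minima on both sides were optimised at B3LYP-D3(BJ)/def2-SVP, and every other level is a single point on those geometries. That leaves three questions. How high is the barrier at each level? What does each level give for the reaction energy? And what is each shift against the geometry's own level?

A convention comes before any energy: barriers are counted from the separated molecules; unless something else is named they are given in electronic energy, in the gas phase, at B3LYP-D3(BJ)/def2-SVP. The calculation gives a 9.3 kcal/mol barrier in electronic energy above the separated molecules at B3LYP-D3(BJ)/def2-SVP in the gas phase. One functional after another, the calculation then gives a 12.7 kcal/mol barrier in electronic energy above the separated molecules at M06-2X/def2-SVP//B3LYP-D3(BJ)/def2-SVP in the gas phase. Next comes a 7.5 kcal/mol barrier in electronic energy above the separated molecules at PBE0-D3(BJ)/def2-SVP//B3LYP-D3(BJ)/def2-SVP in the gas phase. The following functional gives a 13.4 kcal/mol barrier in electronic energy above the separated molecules at ωB97X-D/def2-SVP//B3LYP-D3(BJ)/def2-SVP in the gas phase. With the other basis set it gives a 17.5 kcal/mol barrier in electronic energy above the separated molecules at ωB97X-D/def2-TZVP//B3LYP-D3(BJ)/def2-SVP in the gas phase. The remaining level gives a 16.6 kcal/mol barrier in electronic energy above the separated molecules at ωB97M-V/def2-TZVP//B3LYP-D3(BJ)/def2-SVP in the gas phase.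

Now the reaction energies, in the same order. At the geometry's own level the calculation gives a reaction energy of -47.4 kcal/mol in electronic energy between the separate, relaxed molecules of the two sides at B3LYP-D3(BJ)/def2-SVP in the gas phase. Then come a reaction energy of -51.7 kcal/mol in electronic energy between the separate, relaxed molecules of the two sides at M06-2X/def2-SVP//B3LYP-D3(BJ)/def2-SVP in the gas phase and a reaction energy of -57.9 kcal/mol in electronic energy between the separate, relaxed molecules of the two sides at PBE0-D3(BJ)/def2-SVP//B3LYP-D3(BJ)/def2-SVP in the gas phase. After these the calculation gives a reaction energy of -55.2 kcal/mol in electronic energy between the separate, relaxed molecules of the two sides at ωB97X-D/def2-SVP//B3LYP-D3(BJ)/def2-SVP in the gas phase and a reaction energy of -48.1 kcal/mol in electronic energy between the separate, relaxed molecules of the two sides at ωB97X-D/def2-TZVP//B3LYP-D3(BJ)/def2-SVP in the gas phase. The remaining level gives a reaction energy of -47.9 kcal/mol in electronic energy between the separate, relaxed molecules of the two sides at ωB97M-V/def2-TZVP//B3LYP-D3(BJ)/def2-SVP in the gas phase.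

Only now the shifts of the barrier, again in that order. Going from B3LYP-D3(BJ)/def2-SVP to M06-2X/def2-SVP//B3LYP-D3(BJ)/def2-SVP, in electronic energy in the gas phase, raises the barrier, counted from the separated molecules, by 3.3 kcal/mol. Going from B3LYP-D3(BJ)/def2-SVP to PBE0-D3(BJ)/def2-SVP//B3LYP-D3(BJ)/def2-SVP, in electronic energy in the gas phase, lowers the barrier, counted from the separated molecules, by 1.8 kcal/mol. Going from B3LYP-D3(BJ)/def2-SVP to ωB97X-D/def2-SVP//B3LYP-D3(BJ)/def2-SVP, in electronic energy in the gas phase, raises the barrier, counted from the separated molecules, by 4.1 kcal/mol. Going from B3LYP-D3(BJ)/def2-SVP to ωB97X-D/def2-TZVP//B3LYP-D3(BJ)/def2-SVP, in electronic energy in the gas phase, raises the barrier, counted from the separated molecules, by 8.1 kcal/mol. Going from B3LYP-D3(BJ)/def2-SVP to ωB97M-V/def2-TZVP//B3LYP-D3(BJ)/def2-SVP, in electronic energy in the gas phase, raises the barrier, counted from the separated molecules, by 7.3 kcal/mol.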